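`C[C:3](=O)[NH2:4].N[CH:8]=[O:5]`

Four atoms make up the ring in which everything happens here: C3, N4, C8 and O5. C3 is the carbonyl carbon of acetamide, `C[C:3](=O)[NH2:4]`, and N4 is the amino nitrogen bonded to it. C8 and O5 are the carbonyl carbon and oxygen of formamide, `N[CH:8]=[O:5]`. The whole change, written with labels, is `C[C:3](=O)[NH2:4].N[CH:8]=[O:5]>>C[C:3](=O)[O:5][CH:8](N)[NH2:4]`.

Reading the drawn structures, the amino group leaves one carbon and lands on the other. N4-C8 forms, so the formamide carbon ends up with two amino groups. C3-O5 forms, which ties the formamide oxygen to the acetyl carbon as an ester linkage. C3-N4 breaks. C8-O5 drops to a single bond. The product is `CC(=O)OC(N)N`, an acetate ester of a diamino carbinol. The acetyl carbonyl oxygen, the methyl group and the amino group that formamide brought along keep their places in the drawing.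

That leaves the things a drawing cannot tell. Where on the path does the transition state lie? How far have the changing bonds come there? Does the swap run through in one go, or does it pause somewhere? And how high is the climb?

Two conventions are needed to read the answers. On the bonds, bond orders are Wiberg bond orders in the IAO basis. On the energies, what follows is electronic energy at B3LYP-D3(BJ)/def2-SVP in the gas phase wherever nothing else is named, with each barrier counted from the complex of the two partners.

Start with the course as a whole: the path runs in one stage. As for the top of it, the transition state comes at 42% of the stretch of the path in which the bonds change.

At that spot the thing to look at is the four-membered ring itself, each of its three making or breaking bonds in turn, with its length and its bond order. In the calculation, 42% into the stretch of the path in which the bonds change, the electronic energy at B3LYP-D3(BJ)/def2-SVP in the gas phase stands at 58.5 kcal/mol above the complex of the two partners; N4-C8 is 1.72 Å long (bond order 0.62), C3-O5 is 1.77 Å long (0.45), C3-N4 is 1.63 Å long (0.71). For the two bonds at the acetyl carbon, the one to the departing nitrogen and the one to the arriving oxygen, at the transition state, C3-N4 and C3-O5 are about equally far along. Weighing all the changes, judged by how far the bond changes have come, the transition state is central.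

For each bond there is also a midpoint of its own along the path. N4-C8 reaches half of its change at 38% of the stretch of the path in which the bonds change. For the two bonds at C3, C3-O5 reaches half of its change at 49% of that stretch, and C3-N4 reaches half of its change at 48% of that stretch.

Beyond the top, the question is what remains of the old link between the acetyl carbon and its nitrogen, and what the two new links look like against ordinary single bonds. The distance from C3 to N4 is the number to watch, alongside the bond orders of the new contacts at C8 and at C3. On the product side, 76% into the stretch of the path in which the bonds change, the electronic energy at B3LYP-D3(BJ)/def2-SVP in the gas phase stands at 39.7 kcal/mol above the complex of the two partners; N4-C8 is 1.49 Å long (bond order 0.95), C3-O5 is 1.43 Å long (0.88), C3-N4 is 2.14 Å long (0.14).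

Last comes the height of the climb, which decides whether this amino transfer is worth a chemist's thought at all. The optimised path has a 58.5 kcal/mol barrier in electronic energy above the complex of the two partners at B3LYP-D3(BJ)/def2-SVP in the gas phase. Single-point energies on the same geometries yield a 55.9 kcal/mol barrier in electronic energy above the complex of the two partners at ωB97M-V/def2-TZVP//B3LYP-D3(BJ)/def2-SVP in the gas phase.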